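The cyclobutyl member: `C[C:3](=[O:5])[C:4](C1CCC1)=[C:7]=[O:6].FC(F)(F)[CH:8]=[O:10]>>C[C:3]1=[C:4](C2CCC2)[C:7](=[O:6])[O:10][C@@H:8](C(F)(F)F)[O:5]1`. The isobutyl member: `CC(C)C[C:4]([C:3](C)=[O:5])=[C:7]=[O:6].FC(F)(F)[CH:8]=[O:10]>>CC(C)C[C:4]1=[C:3](C)[O:5][C@@H:8](C(F)(F)F)[O:10][C:7]1=[O:6]`. Taken from left to right as drawn, the one reaction is a [4+2] cycloaddition of an alpha-oxoketene with a carbonyl compound to a 1,3-dioxin-4-one and so is the other.

The single change between the two structures lies in the group on C4: the cyclobutyl member carries a cyclobutyl group there, the isobutyl member an isobutyl group. The left-hand side of each reaction holds two molecules. One is the alpha-oxoketene, in which C4 is doubly bonded to C7, C7 is doubly bonded to O6, and C4 is singly bonded to C3, the carbonyl carbon of an acetyl group with its oxygen O5. The other is trifluoroacetaldehyde, with C8 doubly bonded to O10. The right-hand side of each reaction is one molecule, built on a six-membered ring with two oxygen atoms in it. In both members the right-hand side has two bonds that the left-hand side lacks: O5-C8 and C7-O10 form, and the ring runs through O5, C3, C4, C7, O10 and C8. What is gone as drawn are double bonds: O5-C3, C4-C7 and C8-O10 each drops to a single bond, while C3-C4 rises to a double bond. On both sides the changed group sits directly on C4, an atom with bonds that change, and next to C3 and C7, each of which is an end of such a bond. The cyclobutyl group is joined to C4 through a carbon of its own four-membered ring. The isobutyl group is joined through a methylene carbon, and the carbon bearing its two methyl groups stands one atom along from there.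

Reactants and products keep their gas-phase structures, and the solvent model is applied to these in a single-point calculation; a difference of 1.0 kcal/mol or less is too close to call; above that, the lower reaction energy is the more negative or less positive one; the level B3LYP-D3(BJ)/def2-SVP and electronic energy are common to the four reaction energies; for both members the reaction energy is taken between the separate, relaxed molecules of the two sides, right-hand side less left-hand side. In the gas phase the reaction energy of the cyclobutyl member is -36.0 kcal/mol and that of the isobutyl member -37.3 kcal/mol; the two differ by 1.3 kcal/mol, with the isobutyl member the lower. Taken in a conductor-like polarizable continuum model of toluene, the reaction energy is -35.3 kcal/mol in the cyclobutyl member's case and -36.5 kcal/mol in the isobutyl member's; the two differ by 1.2 kcal/mol, with the isobutyl member the lower. The difference, the isobutyl member's reaction energy less the cyclobutyl member's, is itself a reaction energy: that of a formal exchange, the isobutyl member's reaction run forwards and the cyclobutyl member's run backwards. The shifts from the gas phase to the conductor-like model of toluene are +0.7 kcal/mol (the cyclobutyl member) and +0.8 kcal/mol (the isobutyl member): the difference goes from -1.3 kcal/mol to -1.2 kcal/mol, a change of 0.1 kcal/mol. For 824 pairs from 468 reactions of the class, signs aside, the median is 0.9 kcal/mol for a reaction energy's shift and 0.3 kcal/mol for a difference's change, and 0.6 kcal/mol bounds the change in eight pairs out of ten; a lower member is named in the gas phase in 551 pairs; in the conductor-like model of toluene that member stays lower in 524, gives way in none, and the call is too close in 27; that count includes this pair. For one more pair from the class, the difference in the conductor-like model of toluene can be put equal to the one in the gas phase, a rule that is off by 0.6 kcal/mol or less eight times out of ten; the ranking is kept in 524 of 551 ranked pairs; for a single reaction energy the median shift is 0.9 kcal/mol, two times the difference's 0.3 kcal/mol or more; agreement between the two settings is counted; the accuracy of the continuum model is a separate matter. The rule, applied to this pair, misses by 0.1 kcal/mol, within the 0.6 kcal/mol allowed; the ranking is the same both times: the isobutyl member lies lower in the gas phase and in the conductor-like model of toluene.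

How often such an estimate holds was counted on some computed cases of the class; for further cases it may hold less often.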